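`CC(C)[C:1]1=[C:5](Cl)[C:9](=[O:4])[C:6](=[O:3])[O:2]1>>CC(C)[C:1]([C:5](Cl)=[C:9]=[O:4])=[O:2].[C-:6]#[O+:3]`

`CC(C)(C)O[C:1]1=[C:5](Cl)[C:9](=[O:4])[C:6](=[O:3])[O:2]1>>CC(C)(C)O[C:1]([C:5](Cl)=[C:9]=[O:4])=[O:2].[C-:6]#[O+:3]`

The pair shown is made of two reactions of a single class: from left to right as drawn, a loss of carbon monoxide from a furan-2,3-dione to an alpha-oxoketene each time.

What stays the same in the isopropyl member and the tert-butoxy member: the labelled atoms and the bonds that change. Left-hand side, each time: one molecule, a five-membered ring of C1, C5, C9, C6 and O2, with a double bond C1-C5, chlorine on C5, O4 double-bonded to C9 and O3 double-bonded to C6. Right-hand side, each time: two molecules, the open-chain ketene and carbon monoxide. Gone on the right: O2-C6 and C6-C9, both broken, which opens the ring and leaves C6 and O3 as carbon monoxide. New on the right: O2-C1 rises to a double bond, making C1 a carbonyl carbon; C9-C5 rises to a double bond, giving the ketene unit C5, C9, O4; C6-O3 rises to a triple bond. C5-C1 drops to a single bond. The one group changed sits on C1 on each side: in the isopropyl member an isopropyl group, joined through its central carbon; in the tert-butoxy member a tert-butoxy group, joined through its oxygen. C1 is itself an end of O2-C1 and C5-C1, and it stands next to O2, an end of the broken O2-C6. C6-C9 lies further off.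

What is compared throughout is the electronic reaction energy in the gas phase; two reaction energies within 1.0 kcal/mol of each other are too close to call; otherwise the more negative one is named as the lower; right-hand side less left-hand side, taken between the separate, relaxed molecules of the two sides: that is either member's reaction energy; the same structures, those optimised at B3LYP-D3(BJ)/def2-SVP, are used at both levels.

At B3LYP-D3(BJ)/def2-SVP the isopropyl member shows a reaction energy of 25.3 kcal/mol, the tert-butoxy member one of 13.9 kcal/mol; the difference comes to 11.4 kcal/mol, and the lower value belongs to the tert-butoxy member.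

At B3LYP-D3(BJ)/def2-TZVP, 19.7 kcal/mol is computed as the reaction energy of the isopropyl member, 8.6 kcal/mol as that of the tert-butoxy member; the difference comes to 11.1 kcal/mol, and the lower value belongs to the tert-butoxy member.

On paper, the tert-butoxy member's reaction forwards and the isopropyl member's backwards add up to an exchange, whose energy is the tert-butoxy member's reaction energy less the isopropyl member's.

From B3LYP-D3(BJ)/def2-SVP to B3LYP-D3(BJ)/def2-TZVP, -5.6 kcal/mol is the shift of the isopropyl member's reaction energy and -5.3 kcal/mol that of the tert-butoxy member's: the difference goes from -11.4 kcal/mol to -11.1 kcal/mol, a change of 0.3 kcal/mol.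

For this class the count runs over 345 pairs, which draw on 238 reactions: 0.3 kcal/mol is the median size of a difference's change, 6.5 kcal/mol that of a reaction energy's shift; in eight pairs out of ten the change is 0.7 kcal/mol or less; ranking is possible at B3LYP-D3(BJ)/def2-SVP for 200 pairs: at B3LYP-D3(BJ)/def2-TZVP the ranking comes out the same in 190, opposite in none, too close to call in 10; this pair is part of that count.

Given a further pair from this class, the difference at B3LYP-D3(BJ)/def2-TZVP can be put equal to the one at B3LYP-D3(BJ)/def2-SVP, a rule that is off by 0.7 kcal/mol or less eight times out of ten; the lower member stays the lower in 190 of 200 pairs that can be ranked; the 0.3 kcal/mol of a difference compares with 6.5 kcal/mol for a reaction energy on its own: at least double; the 0.7 kcal/mol reflects how the differences scatter, not how accurate either level is.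

This pair: a change of 0.3 kcal/mol in the difference, within the 0.7 kcal/mol that covers eight pairs in ten; and the tert-butoxy member keeps the lower reaction energy from B3LYP-D3(BJ)/def2-SVP to B3LYP-D3(BJ)/def2-TZVP.

How often such an estimate holds was counted on some computed cases of the class; for further cases it may hold less often.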